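`c1c(c(=O)oc2c(OC)cccc21)CSc1nc2cnc[n:4]c2[nH]1.C(=C)[CH2:6][Br:8]`

N4-C6 and C6-Br8 are the two bonds at stake in `c1c(c(=O)oc2c(OC)cccc21)CSc1nc2cnc[n:4]c2[nH]1.C(=C)[CH2:6][Br:8]>>C(c1c(oc2c(cccc2OC)c1)=O)Sc1nc2cnc[n+:4]([CH2:6]C=C)c2[nH]1.[Br-:8]`. Between the two sides N4-C6 forms and C6-Br8 breaks. The ring nitrogen N4 of the substrate takes on the allyl carbon C6, Br8 stands alone as bromide, and in the product N4 bears a formal positive charge. What happens here is a displacement of halide from an alkyl halide by a pyridine-type nitrogen.

What has to be known about this step? How high is its barrier, in which kind of energy, and counted from where? Is there one answer to that, or several?

Any number needs its terms named: barriers count from the isolated molecules, as gas-phase electronic energy, if nothing else is said. OrbMol v2 (a neural network potential) gave structures and energies. This step has a barrier of 20.4 kcal/mol, in electronic energy, above the isolated molecules. The barrier is that of one starting conformer.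

Is that number safe to quote alone? The next kind of energy to ask about is free energy, with its low modes treated after Grimme. In that treatment the entropy of each vibration lies between that of a harmonic oscillator and that of a free rotor, closer to the rotor the softer the vibration, while zero-point energy and enthalpy stay harmonic. Taken as a free energy, the step has a barrier of 35.9 kcal/mol, in free energy (low modes after Grimme, 1 atm and 298 K), above the separated molecules. Free energy in place of electronic energy lifts the barrier measured from the separated molecules by 15.5 kcal/mol.

One question remains: from where is the count made? Two partners offer two places to count from: apart, or joined in the pair that they form. The second choice gives a barrier of 31.3 kcal/mol, in electronic energy, above the complex of the two partners. Counting from the complex of the two partners instead of the separated molecules puts 10.9 kcal/mol on the electronic barrier. As a free energy, the same choice gives a barrier of 32.6 kcal/mol, in free energy, above the complex of both partners. The potential was built to copy ωB97M-V/def2-TZVPD.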